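`C[N:7]1[CH2:5][C:9](=[O:6])[CH2:1]1>>[O+:6]#[C-:9].C[N+:7]([CH2-:5])=[CH2:1]` and `C[C:8](=[O:11])/[C:12](N)=[C:3](\C)N>>C[C:8]1=[C:12](N)[C@:3](C)(N)[O:11]1` are two ring stories, the first reaction opening a ring and the second reaction closing one. Do two barriers like these keep their order and their distance from each other on the walk from bare electronic energy to free energy?

Take the first reaction, and start with what goes in. The reactant `C[N:7]1[CH2:5][C:9](=[O:6])[CH2:1]1` is a cyclic amino ketone. Its ring has four members: one nitrogen, two methylene carbons and one carbonyl carbon. The nitrogen N7 carries a methyl group outside the ring, and its two ring neighbours are the methylene carbons C5 and C1. Both of these are tied to the carbonyl carbon C9, which bears the oxygen O6. Two bonds break: C5-C9 breaks and C9-C1 breaks. These are the two ring bonds that hold the carbonyl carbon in place. With both gone, C9 and O6 go off by themselves as carbon monoxide, `[O+:6]#[C-:9]`, drawn with a triple bond and with a formal charge on each atom. What remains is `C[N+:7]([CH2-:5])=[CH2:1]`, an open chain of C5, N7 and C1 with the methyl group still on nitrogen. In the drawing N7-C1 rises to a double bond, N7 takes a formal positive charge and C5 a formal negative one. No bond appears between atoms that were unbonded at the start; the ring falls into two fragments.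

The second reaction starts from an open chain, `C[C:8](=[O:11])/[C:12](N)=[C:3](\C)N`. It is a methyl ketone, with carbonyl carbon C8 and oxygen O11, joined directly to an alkene made of C12 and C3. C12 bears an amino group; C3 bears a second amino group and a methyl group. The four atoms O11, C8, C12 and C3 run in a row: double bond, single bond, double bond. One bond forms: C3-O11 forms, joining the carbonyl oxygen to the alkene carbon at the other end of that row. The rest is a shuffle of double bonds. C8-O11 drops to a single bond, C12-C3 drops to a single bond, and C12-C8 rises to a double bond. The product `C[C:8]1=[C:12](N)[C@:3](C)(N)[O:11]1` is a ring of four members, three carbons and one oxygen, with one double bond inside it. C3 now has four different neighbours, namely O11, C12, the methyl group and the amino group, and the drawing marks it as a stereocentre. Nothing leaves the molecule.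

Set side by side, the two drawings have things in common. Each has a carbonyl group at the centre of the action, each has nitrogen in the skeleton, and each involves a ring of four members, present at the start in one case and at the end in the other. They also differ in many ways. One has bonds that break and none that form, the other a bond that forms and none that breaks. One substrate is a tertiary amine in a saturated ring, the other an open chain with two primary amino groups on an alkene. One ends with formal charges drawn on both products, the other with a neutral ring. On the count of molecules and the part played by hydrogen, the first reaction's one reactant molecule ends as two molecules, the second reaction's stays one; in neither is a hydrogen among the atoms whose bonds form or break.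

Now to the energies, and to how they are counted. Each barrier is counted from the minimum at the reactant end of the path; all stand at ωB97M-V/def2-TZVP on geometries from B3LYP-D3(BJ)/def2-SVP in the gas phase. The frequencies at B3LYP-D3(BJ)/def2-SVP give the zero-point and thermal terms; the temperature is 298.15 K. For the first reaction, in kcal/mol: 41.2 in electronic energy, 39.4 with zero-point energy, 39.9 as an enthalpy, 38.7 as a free energy (harmonic, 1 atm), 38.8 as a free energy (low modes after Grimme, 1 M). From electronic energy to free energy, the second reaction's barrier in kcal/mol reads 36.8, 36.2 (zero-point energy added), 35.7 (enthalpy), 37.0 (free energy, harmonic, 1 atm), 36.8 (free energy, low modes after Grimme, 1 M).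

The steps from one kind of energy to the next can be taken in turn. The calculation finds that zero-point energy shifts the first reaction's barrier by -1.8 kcal/mol and the second reaction's by -0.6 kcal/mol; 1.2 kcal/mol lies between the two steps, and the lower one is the first reaction's. What happens between enthalpy and free energy? There, from enthalpy to free energy (harmonic, 1 atm) the second reaction's barrier shifts by +1.3 kcal/mol and the first reaction's by -1.2 kcal/mol; 2.5 kcal/mol lies between the two steps, and the higher one is the second reaction's. How do the zero-point steps sit among other computed reactions of the same sort? Against its own family, the first reaction's zero-point step, -1.8 kcal/mol, lies above the last tenth of the 1,588 computed reactions in which one molecule ends as more: median -4.2 kcal/mol, first and last tenth -6.1 kcal/mol and -2.3 kcal/mol. For its part, -0.6 kcal/mol is the second reaction's zero-point step; the 5,363 computed reactions in which one molecule stays one have a median of -2.2 kcal/mol, with the first tenth at -3.9 kcal/mol and the last at -0.9 kcal/mol: it lies above the last.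

A further item of bookkeeping is the standard state. Moving the standard state from 1 atm to 1 M leaves both free-energy barriers as they are: in each reaction one species goes in and one saddle point comes out.

That brings me back to the question I opened with. In the computed numbers, in electronic energy the first reaction's barrier is the higher by 4.4 kcal/mol, in free energy (low modes after Grimme, 1 M) by 2.0 kcal/mol: the gap has shrunk by 2.4 kcal/mol. As a closing note, the zero-point step is the lower for the reaction whose molecule ends as more, as in 66 of 100 pairs of this kind.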